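Notes to self on `C=[C:6](O)/[C:3](N)=[N:1]/C>>C=[C:6](O)[N:1](C)[C-:3]=[NH2+]`. On seeing the structures, the forecaster thought of a shift of C6 from C3 onto N1 across the carbon-nitrogen double bond. Reading the drawing: in `C=[C:6](O)/[C:3](N)=[N:1]/C` C6 carries a hydroxyl group and a terminal methylene, C3 carries the amino group, and N1 carries a methyl group. C3-C6 breaks and C6-N1 forms. C3 ends up bonded to two nitrogens only, drawn with a negative formal charge next to a positively charged nitrogen in `C=[C:6](O)[N:1](C)[C-:3]=[NH2+]`. The three reacting atoms make a three-membered ring at the saddle point.

The forecaster's reasoning on the barrier went as follows. The forecaster reasoned that the pi system of the migrating C6 could help while it bridges C3 and N1. It reasoned that moving onto a nitrogen already bearing a methyl group would cost conjugation, and that the enol group would give up its conjugation with the amidine part on rotating into the bridge. From that the forecaster expected a high barrier.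

On the geometry, the forecaster assumed that the step would cost energy and that the transition state should therefore look like the product. The old bond to C3 was expected to be well stretched, and the new bond to N1 was expected to be already fairly short. The bridging carbon should then sit closer to nitrogen than to carbon, and the forecaster concluded that the transition state would be late.

Now the calculation, geometry before energy. The saddle point is characterised by a single imaginary frequency of 401i cm-1, and C6-N1 makes up 86% of the stretching of the two forming and breaking bonds in the imaginary mode. For the distances the calculation gives 1.67 Å for C6-N1 and 1.58 Å for C3-C6 at the transition state. As reference points, the path has C3-C6 at 1.50 Å at the reactant end of the path, and it has C6-N1 at 1.44 Å at the product end of the path.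

A convention for what comes next: by bond order is meant the Wiberg bond order in the IAO basis, by charge the IAO charge, at B3LYP-D3(BJ)/def2-SVP. The calculation finds C6-N1 with a bond order of 0.57 at the transition state and C3-C6 with a bond order of 0.74. The third ring bond is described by C3-N1 with a bond order of 1.39. In terms of progress, C6-N1 has covered 56% of the way to its product bond order, while C3-C6 has covered 26% of the way to its product bond order. On the sequence, along the path C3-C6 lags behind C6-N1, and along the path the bonds change in one stage. For the pair as a whole, the two forming and breaking bonds have made 41% of their change in bond order on average at the transition state.

Charges on the ring atoms are worth keeping too. The calculation assigns a charge of 0.24 e on C3 at the reactant end of the path and a charge of 0.05 e on C3 at the transition state. For the migrating carbon it gives a charge of 0.20 e on C6 at the reactant end of the path and a charge of 0.32 e on C6 at the transition state.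

Energies now, with the convention stated once: unless something else is named, an energy here is an electronic energy at ωB97M-V/def2-TZVP on geometries from B3LYP-D3(BJ)/def2-SVP in the gas phase, and a barrier is counted from the minimum at the reactant end of the path. The calculation gives a 75.2 kcal/mol barrier in electronic energy above the minimum at the reactant end of the path at ωB97M-V/def2-TZVP//B3LYP-D3(BJ)/def2-SVP in the gas phase. For the whole step it gives a reaction energy of 24.8 kcal/mol in electronic energy between the minima at the two ends of the path at ωB97M-V/def2-TZVP//B3LYP-D3(BJ)/def2-SVP in the gas phase.

Verdicts, item by item. On the height: the blind forecast of 55.0 kcal/mol for the barrier in electronic energy above the minimum at the reactant end of the path at ωB97M-V/def2-TZVP//B3LYP-D3(BJ)/def2-SVP in the gas phase came out 20.2 kcal/mol too low. On the new bond: the blind forecast of 1.75 Å for C6-N1 at the transition state came out 0.08 Å too long, which counts as a hit. On the old bond: the forecast of 2.00 Å for C3-C6 came out 0.42 Å too long. On the place of the saddle point along the path: the blind forecast that the transition state would be late does not hold: this is a central transition state.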